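Student: A paper quotes one barrier for this cycloaddition, but how does that number depend on the level named beside it?

Tutor: Let us begin with the structures. One partner is `[CH:5]#[N+:2][O-:1]`, three heavy atoms in a row: C5, which bears a hydrogen, then N2 with a formal positive charge, then O1 with a formal negative charge. The other partner is `CCO[C:4]1=[CH:3]C(=O)CCC1`, a six-membered carbon ring. Its double bond joins C4 and C3. C4 carries the ethoxy group and a ring methylene; C3 carries a hydrogen and sits next to the ketone carbon. The product is `CCO[C@:4]12CCCC(=O)[C@H:3]1[O:1][N:2]=[CH:5]2`. Reading the two sides against each other, two new bonds appear: C5-C4 forms and O1-C3 forms. C4-C3 drops to a single bond, and the triple bond C5-N2 is drawn as a double bond in the product. C4 and C3 both become stereocentres, and they are shared by the old ring and a new one. At the saddle point the reacting atoms O1, N2, C5, C4 and C3 form a ring of five atoms.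

That is what the drawing tells us. How high is the saddle point above the two molecules? What does each level say about it? An energy means something only with its convention, which is this: barriers are counted from the separated molecules; unless something else is named they are given in electronic energy, in the gas phase, at B3LYP-D3(BJ)/def2-SVP. The saddle point and the minima were optimised at that level, and every other level is a single point on those structures.

At the level of the geometries the step has a 20.9 kcal/mol barrier in electronic energy above the separated molecules at B3LYP-D3(BJ)/def2-SVP in the gas phase. The product side is described by a reaction energy in electronic energy between the separate, relaxed molecules of the two sides at B3LYP-D3(BJ)/def2-SVP in the gas phase that comes to -24.6 kcal/mol.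

Now keep the name of the method with its correction term and take the other basis set. The calculation then finds an 18.3 kcal/mol barrier in electronic energy above the separated molecules at B3LYP-D3(BJ)/6-31G(d)//B3LYP-D3(BJ)/def2-SVP in the gas phase. Against the starting level, in electronic energy in the gas phase, the change from B3LYP-D3(BJ)/def2-SVP to B3LYP-D3(BJ)/6-31G(d)//B3LYP-D3(BJ)/def2-SVP lowers the barrier, counted from the separated molecules, by 2.6 kcal/mol. For the whole reaction there is a reaction energy in electronic energy between the separate, relaxed molecules of the two sides at B3LYP-D3(BJ)/6-31G(d)//B3LYP-D3(BJ)/def2-SVP in the gas phase that comes to -29.6 kcal/mol.

What remains is the level whose name lacks the correction term. Here the single points yield a 25.9 kcal/mol barrier in electronic energy above the separated molecules at B3LYP/6-31G(d)//B3LYP-D3(BJ)/def2-SVP in the gas phase, and for the two sides a reaction energy in electronic energy between the separate, relaxed molecules of the two sides at B3LYP/6-31G(d)//B3LYP-D3(BJ)/def2-SVP in the gas phase that comes to -22.5 kcal/mol. Set beside the level of the geometries, in electronic energy in the gas phase, the change from B3LYP-D3(BJ)/def2-SVP to B3LYP/6-31G(d)//B3LYP-D3(BJ)/def2-SVP raises the barrier, counted from the separated molecules, by 4.9 kcal/mol.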